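`C/[N+:8]([CH2-:4])=[CH:6]\C#N.COC[CH:7]=[CH2:9]>>COC[C@@H:7]1[CH2:4][N:8](C)[C@H:6](C#N)[CH2:9]1`

`C/[N+:8]([CH2-:4])=[CH:6]\C#N.CC(C)(C)[CH:7]=[CH2:9]>>CC(C)(C)[C@@H:7]1[CH2:4][N:8](C)[C@H:6](C#N)[CH2:9]1`

The pair shown is made of two reactions of a single class: from left to right as drawn, a 1,3-dipolar cycloaddition of an azomethine ylide to an alkene each time.

The single change from the methoxymethyl member to the tert-butyl member is the group on C7: a methoxymethyl group gives way to a tert-butyl group. On the left-hand side of each member stand two molecules. One is the azomethine ylide: N8 carries a positive charge and a methyl group, is double-bonded to C6, which bears the cyano group, and is single-bonded to C4, a methylene carbon with a negative charge. The other is the alkene, in which C7 is double-bonded to the terminal carbon C9. On the right-hand side of each member stands one molecule without formal charges, a saturated ring of five atoms, one of them nitrogen. The right-hand side has two bonds that the left-hand side lacks, C6-C9 and C4-C7, and the ring runs through C7, C4, N8, C6 and C9. No link between two atoms is gone: C9-C7 drops to a single bond, and the double bond between nitrogen and the cyano-bearing carbon is a single bond on the right. The varied group sits directly on C7, an atom whose bonds change: on an alkene carbon on the left, on a ring carbon bonded to C4 and C9 on the right.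

The level B3LYP-D3(BJ)/def2-SVP and electronic energy are common to the four reaction energies; either member's reaction energy is a difference between the separate, relaxed molecules of the two sides: right-hand side less left-hand side; in the solvent model no structure is relaxed again: reactants and products stand as optimised in the gas phase; a difference of 1.0 kcal/mol or less is too close to call; above that, the lower reaction energy is the more negative or less positive one.

The reaction energies in the gas phase are -60.1 kcal/mol (the methoxymethyl member) and -57.8 kcal/mol (the tert-butyl member): a difference of 2.3 kcal/mol, and the methoxymethyl member lies lower.

The methoxymethyl member has a reaction energy of -57.3 kcal/mol in a conductor-like polarizable continuum model of toluene, the tert-butyl member one of -55.4 kcal/mol; the methoxymethyl member's reaction energy is the lower of the two, by 1.9 kcal/mol.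

Run the tert-butyl member's reaction forwards and the methoxymethyl member's backwards, on paper: the energy of that exchange is the tert-butyl member's reaction energy less the methoxymethyl member's.

From the gas phase to the conductor-like model of toluene, +2.8 kcal/mol is the shift of the methoxymethyl member's reaction energy and +2.4 kcal/mol that of the tert-butyl member's; the difference between the two changes by 0.4 kcal/mol, from +2.3 kcal/mol to +1.9 kcal/mol.

The count for this class covers 381 pairs built from 354 reactions: the median shift of a reaction energy is 2.3 kcal/mol in size, the median change of a difference 0.3 kcal/mol; eight in ten differences change by 0.5 kcal/mol or less; ranking is possible in the gas phase for 298 pairs: in the conductor-like model of toluene the ranking comes out the same in 288, opposite in none, too close to call in 10; this pair is part of that count.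

If the pair is a new one of this class, no correction is applied: the difference in the gas phase is taken over in the conductor-like model of toluene, and eight times out of ten that misses by 0.5 kcal/mol or less; the lower member stays the lower in 288 of 298 pairs that can be ranked; single reaction energies are shifted at least twice as much, 2.3 kcal/mol against 0.3 kcal/mol in the median; agreement between the two settings is counted; the accuracy of the continuum model is a separate matter.

Held against that rule, this pair's difference changes by 0.4 kcal/mol, within the rule's 0.5 kcal/mol; the methoxymethyl member stays the lower member, in the gas phase and in the conductor-like model of toluene.

How often such an estimate holds was counted on some computed cases of the class; for further cases it may hold less often.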